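`COc1ccc([CH:6]=[N+:7]=[N-:4])cc1.C[C:9]#[CH:2]>>COc1ccc([C@H:6]2[N:7]=[N:4][CH:2]=[C:9]2C)cc1`

`COc1ccc([CH:6]=[N+:7]=[N-:4])cc1.Cl[C:9]#[CH:2]>>COc1ccc([C@H:6]2[N:7]=[N:4][CH:2]=[C:9]2Cl)cc1`

Taken from left to right as drawn, each of the two reactions is a 1,3-dipolar cycloaddition of a diazo compound to an alkyne.

The methyl member has a methyl group on C9 where the chloro member has a chlorine atom, and that swap is the one change between the two drawings. On the left-hand side of each reaction stand two molecules. One, in both reactions, is the diazo compound `COc1ccc([CH:6]=[N+:7]=[N-:4])cc1`: C6 carries a hydrogen and a benzene ring with a methoxy group, and it starts the chain C6, N7, N4, with a positive formal charge on N7 and a negative one on N4. The other is a terminal alkyne, `[CH:2]#[C:9]C` in the methyl member and `[CH:2]#[C:9]Cl` in the chloro member, with C9 triply bonded to C2. On the right-hand side stands one molecule, with a five-membered ring of C6, N7, N4, C2 and C9. Two bonds are new there: C6-C9 and N4-C2. No link between two atoms is gone outright, but C6-N7 drops to a single bond, C9-C2 drops to a double bond, and the two formal charges are gone. The changed group sits directly on C9, an atom whose bonds change: on the alkyne carbon at the left, and on the ring carbon bonded to C6 at the right.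

Reaction energies are ranked with their signs, the more negative being the lower, and not ranked at 1.0 kcal/mol or less apart; what is compared throughout is the electronic reaction energy in the gas phase; either member's reaction energy is a difference between the separate, relaxed molecules of the two sides: right-hand side less left-hand side; at neither level is a structure relaxed again: reactants and products stand as optimised at B3LYP-D3(BJ)/def2-SVP.

At B3LYP-D3(BJ)/def2-SVP the methyl member shows a reaction energy of -49.4 kcal/mol, the chloro member one of -55.2 kcal/mol, so that the chloro member lies 5.8 kcal/mol lower.

The methyl member has a reaction energy of -44.9 kcal/mol at B3LYP-D3(BJ)/def2-TZVP, the chloro member one of -50.7 kcal/mol; the chloro member's reaction energy is the lower of the two, by 5.8 kcal/mol.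

On paper, the chloro member's reaction forwards and the methyl member's backwards add up to an exchange, whose energy is the chloro member's reaction energy less the methyl member's.

On going from B3LYP-D3(BJ)/def2-SVP to B3LYP-D3(BJ)/def2-TZVP the reaction energy of the methyl member shifts by +4.5 kcal/mol, the one of the chloro member by +4.5 kcal/mol: the difference stays at -5.8 kcal/mol, the same to the tenth.

Within the class (566 counted pairs from 491 reactions), the median sizes are 5.3 kcal/mol for the shift of a reaction energy and 0.6 kcal/mol for the change of a difference; in eight pairs out of ten the change stays at 1.2 kcal/mol or less; 448 pairs can be ranked at B3LYP-D3(BJ)/def2-SVP, and at B3LYP-D3(BJ)/def2-TZVP the ranking is unchanged in 390, reversed in 3 and lost, as too close, in 55; this pair was itself counted for the class.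

For a pair of the class that was not counted, the difference at B3LYP-D3(BJ)/def2-SVP is kept as the estimate at B3LYP-D3(BJ)/def2-TZVP, with 1.2 kcal/mol either way covering eight cases out of ten; the lower member stays the lower in 390 of 448 pairs that can be ranked; single reaction energies are shifted at least twice as much, 5.3 kcal/mol against 0.6 kcal/mol in the median; whether either level is right in itself, these counts do not say.

The rule holds exactly here: the difference is the same to the tenth at both settings; and the chloro member keeps the lower reaction energy from B3LYP-D3(BJ)/def2-SVP to B3LYP-D3(BJ)/def2-TZVP.

How often such an estimate holds was counted on some computed cases of the class; for further cases it may hold less often.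

B3LYP-D3(BJ)/def2-TZVP puts the reaction energies too high: on the same geometries ωB97M-V/def2-TZVP gives -53.3 kcal/mol for the methyl member and -58.8 kcal/mol for the chloro member.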